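Look at the two molecules as drawn before anything else. The dipole is `[CH:2]#[N+:5][O-:7]`: the carbon end C2 carries one hydrogen, N5 sits in the middle with the formal positive charge, and O7 at the other end has the formal negative charge. The alkene is `C[C:6](C)=[CH:9]c1ccccc1`. Its carbon C6 bears two methyl groups. Its carbon C9 bears one hydrogen and the phenyl ring.

What must happen? The two ends of the dipole, C2 and O7, each join one alkene carbon, and a ring closes. In both paths the reacting atoms form a ring of five atoms at the transition state. The fork lies in the orientation. On the methyl-bearing carbon at carbon path, C2-C6 forms and O7-C9 forms, which gives `C[C:6]1(C)[CH:2]=[N:5][O:7][C@H:9]1c1ccccc1`. On the methyl-bearing carbon at oxygen path, C2-C9 forms and O7-C6 forms, which gives `CC1(C)ON=C[C@@H]1c1ccccc1`. You see the same two partners and the same kinds of new bond; the alkene is simply turned round.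

Which orientation would you bet on from the drawings alone? A forecaster who saw only the structures weighed two arguments. The forecaster reasoned that the phenyl ring would polarise the double bond toward C6, which should speak for joining C6 to the dipole carbon. Against that, the forecaster pictured the new carbon-carbon contact as the tighter of the two and the carbon-oxygen contact as the roomier one. The forecaster argued that a carbon with two methyl groups should suffer less at the roomier oxygen contact. The forecaster thought that C9 should tolerate the close approach of C2 easily. The forecaster judged that the second argument would outweigh the first. The forecaster expected that the methyl-bearing carbon at oxygen path would have the lower barrier.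

A word on conventions for what comes: unless something else is named, an energy here is an electronic energy at ωB97M-V/def2-TZVP on geometries from B3LYP-D3(BJ)/def2-SVP in the gas phase, and a barrier is counted from the separated molecules. Now the two barriers: the blind forecast that the methyl-bearing carbon at oxygen path would have the lower barrier holds: the barrier in electronic energy above the separated molecules at ωB97M-V/def2-TZVP//B3LYP-D3(BJ)/def2-SVP in the gas phase on the methyl-bearing carbon at carbon path, 18.2 kcal/mol, is higher than that on the methyl-bearing carbon at oxygen path, 14.5 kcal/mol. As for the size of the gap, the blind forecast of 2.0 kcal/mol for the gap by which the methyl-bearing carbon at oxygen path would lie below the other, both barriers taken in electronic energy above the separated molecules at ωB97M-V/def2-TZVP//B3LYP-D3(BJ)/def2-SVP in the gas phase, came out 1.7 kcal/mol too small, which counts as a hit.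

Put as one difference, the barrier in electronic energy above the separated molecules at ωB97M-V/def2-TZVP//B3LYP-D3(BJ)/def2-SVP in the gas phase of the methyl-bearing carbon at oxygen path lies 3.7 kcal/mol below that of the methyl-bearing carbon at carbon path. In the calculation, the methyl-bearing carbon at oxygen path is favoured over the methyl-bearing carbon at carbon path, of the paths computed.

What do the two transition states look like from inside? One more convention is needed: charges are IAO charges and bond orders are Wiberg bond orders in the IAO basis, at B3LYP-D3(BJ)/def2-SVP. On position, the transition state is early in both paths. Take the methyl-bearing carbon at carbon path: C2-C6 has made 32% of its change in bond order at the transition state of the methyl-bearing carbon at carbon path, and O7-C9 has made 20% of its change in bond order. Turn to the methyl-bearing carbon at oxygen path: C2-C9 has made 30% of its change in bond order at the transition state of the methyl-bearing carbon at oxygen path, and O7-C6 has made 21% of its change in bond order.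

Where does the charge sit? On the methyl-bearing carbon at carbon path the alkene carbons show 0.02 e on C6 at the transition state of the methyl-bearing carbon at carbon path and -0.12 e on C9. On the methyl-bearing carbon at oxygen path they show 0.08 e on C6 at the transition state of the methyl-bearing carbon at oxygen path and -0.17 e on C9. For the dipole oxygen, the charge on O7 at the transition state of the methyl-bearing carbon at oxygen path, -0.34 e, is more negative than that at the transition state of the methyl-bearing carbon at carbon path, -0.31 e.

And the products? On the two ring compounds, the reaction energy in electronic energy between the separate, relaxed molecules of the two sides at ωB97M-V/def2-TZVP//B3LYP-D3(BJ)/def2-SVP in the gas phase on the methyl-bearing carbon at carbon path, -47.9 kcal/mol, is higher than that on the methyl-bearing carbon at oxygen path, -51.0 kcal/mol.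

Finally, how does the comparison of barriers look at the level of the geometries themselves? There, the barrier in electronic energy above the separated molecules at B3LYP-D3(BJ)/def2-SVP in the gas phase on the methyl-bearing carbon at oxygen path, 10.3 kcal/mol, is lower than that on the methyl-bearing carbon at carbon path, 12.9 kcal/mol.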